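The bonds at stake in `C[C@H](C1CCC1)[c:6]1[n:4][s:1][c:8](=O)[o:3]1>>C[C@H](C1CCC1)[C:6]#[N+:4][S-:1].O=[C:8]=[O:3]` are two to break, C6-O3 and S1-C8, and none to make between atoms that stand apart. C6-N4 and C8-O3 stay in place and change their order.

What does the reactant hold? A ring of five atoms: C6 is joined to N4, N4 to S1, S1 to C8, C8 to O3, and O3 closes the ring on C6. C8 also carries a carbonyl oxygen outside the ring. C6 carries the side chain, a carbon with one hydrogen, a methyl group and a cyclobutyl ring.

What becomes of each ring atom once the two bonds are gone? O3 stays on C8 alone, and S1 stays on N4 alone. C8 is left with its two oxygens. N4 keeps both of its neighbours, C6 and S1.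

What are the fragments? One is carbon dioxide, holding C8, O3 and the carbonyl oxygen; C8-O3 rises to a double bond. The other is a chain of C6, N4 and S1 with the side chain still on C6; C6-N4 rises to a triple bond, and as drawn N4 bears a formal positive charge and S1 a formal negative charge. That second fragment is a nitrile sulfide.

Does the side chain change? Its stereocentre stands outside the ring, and no bond at that carbon changes as drawn. One molecule enters the step, two leave it, and one saddle point lies between them.

What does it take to reach that saddle point?

Each number in a solvent rests on single points at the gas-phase geometries, in electronic energy at B3LYP-D3(BJ)/def2-SVP, and is set against the gas phase; the barrier is counted from the minimum at the reactant end of the path; up to 0.5 kcal/mol counts as about the same. The calculation finds a barrier of 31.8 kcal/mol in the gas phase for the loss of carbon dioxide from the ring.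

For acetonitrile, the conductor-like model lowers the barrier by 2.0 kcal/mol; SMD lowers it by 2.1 kcal/mol. For toluene, the conductor-like model lowers the barrier by 1.0 kcal/mol; SMD lowers it by 1.0 kcal/mol. Of the two solvents in the conductor-like model, acetonitrile gives the lower barrier, by 1.0 kcal/mol.

By charge is meant the IAO charge. The labelled atoms are C6, N4, S1, C8 and O3, the atoms of the ring as drawn; at them C6-O3 and S1-C8 break, while C6-N4 rises to a triple bond and C8-O3 rises to a double bond. Signs aside, the labelled atoms bear 0.18 e less charge at the transition state than at the reactant end of the path. In every 100 steps computed alike whose labelled atoms bear over 0.10 e less charge, signs aside, at the transition state, acetonitrile in the conductor-like model lowers the barrier in 31, raises it in 33 and leaves it about the same in 36: this step belongs to the 31 with the lower barrier; in SMD acetonitrile lowers this step's barrier.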